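A: Two bonds have to break in `CN(C)C(=O)[C:7]1=[CH:8][CH2:5][O:1][C:3](=O)[CH2:2]1>>CN(C)C(=O)[C:7]([CH:8]=[CH2:5])=[CH2:2].O=[C:3]=[O:1]`: C2-C3 breaks and C5-O1 breaks. Nothing new is joined between atoms that start apart, so what has to be made is double bonds.

B: Where do these two bonds sit in the reactant, `CN(C)C(=O)C1=CCOC(=O)C1`?

A: Both lie in one six-membered ring, which runs C7, C8, C5, O1, C3, C2 and back to C7. C7 and C8 share the ring's double bond, and C7 also carries the dimethylamide group. C3 carries a carbonyl oxygen and is bonded to O1, so the ring holds an ester group. C2 and C5 are methylene carbons.

B: So each bond that breaks has a methylene carbon at one end?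

A: Yes: C2 in C2-C3, and C5 in C5-O1. The other ends, C3 and O1, are bonded to each other.

B: What leaves, then?

A: C3 leaves with O1 and its carbonyl oxygen, as carbon dioxide, `O=[C:3]=[O:1]`. O1-C3 rises to a double bond, so C3 ends up with two carbon-oxygen double bonds.

B: And the four carbons that stay?

A: They are C2, C7, C8 and C5, a chain in that order. C7-C8 drops to a single bond, C2-C7 rises to a double bond and C8-C5 rises to a double bond. That chain is the diene `[CH2:5]=[CH:8][C:7](=[CH2:2])C(=O)N(C)C`, with the dimethylamide group on C7.

B: Does a hydrogen move anywhere?

A: None does: C2 and C5 keep two hydrogens each and C8 keeps its one, on both sides of the arrow.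

B: How high is the barrier to all of this?

A: Energies are electronic, at B3LYP-D3(BJ)/def2-SVP; the barrier is counted from the minimum at the reactant end of the path; each number in a solvent rests on single points at the gas-phase geometries and is set against the gas phase; 0.5 kcal/mol or less counts as about the same. The calculation gives a barrier of 37.9 kcal/mol in the gas phase.

B: The saddle point of this step joins the ring ester to the diene and carbon dioxide.

A: In the conductor-like model acetonitrile lowers the barrier by 1.4 kcal/mol and toluene lowers it by 0.7 kcal/mol.

B: In SMD acetonitrile lowers the barrier by 1.0 kcal/mol and toluene lowers it by 0.2 kcal/mol: the second counts as about the same as in the gas phase.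

A: Which of the two continuum models is used, the conductor-like one or SMD, moves the barrier by no more than 0.5 kcal/mol for either solvent.

B: Charges are IAO charges.

A: The labelled atoms are the ring atoms C2, C3, C5, C7, C8 and O1 as drawn, and at them C2-C3 breaks, C5-O1 breaks, C2-C7 rises to a double bond, C8-C5 rises to a double bond, O1-C3 rises to a double bond and C7-C8 drops to a single bond.

B: Signs aside, the labelled atoms bear 0.23 e more charge at the transition state than at the reactant end of the path. Take 100 steps computed alike whose labelled atoms bear over 0.10 e more charge, signs aside, at the transition state: acetonitrile in the conductor-like model lowers the barrier in 64 of them, leaves it about the same in 20 and raises it in 16; this step is among the 64 with the lower barrier; in SMD acetonitrile lowers this step's barrier.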